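The ring of atoms in which the bonds change has five members, and the reaction as drawn labels each of them: `[CH:2]#[N+:9][NH-:7].O=[N+]([O-])[C:4]1=[CH:5]CCCC1>>O=[N+]([O-])[C@:4]12CCCC[C@H:5]1[CH:2]=[N:9][NH:7]2`. The step drawn here, read from left to right, is a 1,3-dipolar cycloaddition of a nitrile imine to an alkene. On the left stand two separate molecules. One is a chain of three heavy atoms, C2, N9 and N7, with a formal positive charge on N9 and a formal negative charge on N7; C2 and N7 each carry one hydrogen. The other molecule holds a six-membered ring with a nitro group on one alkene carbon. Its alkene carbons are C4, which bears the nitro group, and C5, which bears a hydrogen. The four remaining carbons of that six-membered ring carry no label, and no bond among them changes as drawn.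

The ends of the chain meet the alkene carbons: C2 bonds to C5 and N7 bonds to C4, so C2-C5 and N7-C4 are the two new bonds that close the five-membered ring. C5-C4 drops to a single bond. C2-N9 is drawn triple on the left and double on the right. N9 stands between C2 and N7 in both drawings, and on the right N9 and N7 carry no formal charge. C4 and C5 are the atoms shared by the two rings on the right.

The account of the path needs energies and bond orders, and two conventions apply to them. The level is B3LYP-D3(BJ)/def2-SVP in the gas phase, the energies are given in electronic energy and a barrier is counted from the complex of the two partners, unless something else is named. By bond order is meant the Wiberg bond order in the IAO basis, by charge the IAO charge.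

Where does the transition state lie? 30% of the stretch of the path in which the bonds change lies before the transition state. How much of the change in bond order have the forming bonds made at that saddle point? The two forming bonds have made 25% of their change in bond order at the transition state, on average: by that measure (under 40% early, over 60% late) it is early; where it lies on the way, in per cent of the stretch, is another measure.

The atoms to look at now are C2 and C5, with N7 and C4 beside them. The point at 30% of the stretch of the path in which the bonds change has an electronic energy at B3LYP-D3(BJ)/def2-SVP in the gas phase of 10.6 kcal/mol above the complex of the two partners, with 2.19 Å for C2-C5 (bond order 0.32), 2.46 Å for N7-C4 (0.18). How high is the climb to the transition state? The climb comes out as a barrier of 10.6 kcal/mol at B3LYP-D3(BJ)/def2-SVP in the gas phase, in electronic energy, above the complex of the two partners, and beside it stands a barrier of 11.6 kcal/mol at ωB97M-V/def2-TZVP//B3LYP-D3(BJ)/def2-SVP in the gas phase, in electronic energy, above the complex of the two partners. Along the path the bonds change in one stage.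

The same two atom pairs, C2 with C5 and N7 with C4, are the ones to read at the next point. The point at 97% of the stretch of the path in which the bonds change has an electronic energy at B3LYP-D3(BJ)/def2-SVP in the gas phase of 43.8 kcal/mol below the complex of the two partners, with 1.52 Å for C2-C5 (bond order 0.99), 1.58 Å for N7-C4 (0.91). The path goes on beyond the point at 97% of that stretch: the energy there is still 13.3 kcal/mol above the minimum at the product end of the path. The calculation gives a -57.1 kcal/mol reaction energy at B3LYP-D3(BJ)/def2-SVP in the gas phase, in electronic energy, between the minima at the two ends of the path. On the same geometries the more reliable ωB97M-V/def2-TZVP gives this step a reaction energy of -66.0 kcal/mol.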